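The forecaster's first look fell on one drawing: `C[C:6]1=[C:2](Cl)[O:3][C:5](=[O:1])[C:4]1=[O:10]>>C[C:6]([C:2](Cl)=[O:3])=[C:4]=[O:10].[C-:5]#[O+:1]`. The forecaster thought of C5 at once: this carbon would leave the ring with O1 as carbon monoxide, and the remaining ring atoms would unfold into a ketene. As drawn, from left to right, this step is a loss of carbon monoxide from a furan-2,3-dione to an alpha-oxoketene.

What does the drawing itself fix? The ring as drawn has five atoms. Going round it one meets C6, C2, O3, C5 and C4. C5 carries O1, C4 carries O10, C2 carries the chlorine, and C6 carries the methyl group. Two bonds break, O3-C5 and C5-C4, and no bond forms. O3-C2 rises to a double bond, C4-C6 rises to a double bond, C5-O1 rises to a triple bond, and C6-C2 drops to a single bond. What remains open? Three things: how high the barrier is, how long the two breaking bonds are at the transition state, and where on the path that state stands.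

The forecaster argued that a bond between two adjacent carbonyl carbons should be weak. The forecaster expected C5-C4 to be stretched considerably at the transition state. The forecaster reasoned that O3-C5 would stretch less, because O3 would give up C5 only once its double bond to C2 could start to form. It reasoned that the release of carbon monoxide and of a conjugated ketene should give a large driving force. The forecaster reasoned that breaking O3-C5 and C5-C4 in the same motion should still cost energy. The forecaster concluded that these two effects would settle the barrier. The forecaster expected a central transition state, close neither to the ring nor to the separated fragments.

How far does the ring oxygen's bond to C5 stretch? The path opens with O3-C5 measuring 1.40 Å at the reactant end of the path and arrives at O3-C5 measuring 2.16 Å at the transition state. The forecast of 1.75 Å for O3-C5 was 0.41 Å too short. And the bond between the two carbonyl carbons? Here the calculation has C5-C4 measuring 1.56 Å at the reactant end of the path and then C5-C4 measuring 1.97 Å at the transition state. For this distance, the forecast of 2.05 Å for C5-C4 was 0.08 Å too long, which counts as a hit.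

What does it cost in energy to reach that geometry? Barriers are counted from the reactant at its lowest located minimum; unless something else is named they are given in electronic energy, in the gas phase, at ωB97M-V/def2-TZVP//B3LYP-D3(BJ)/def2-SVP. The calculation gives a barrier of 22.3 kcal/mol in electronic energy above the reactant at its lowest located minimum at ωB97M-V/def2-TZVP//B3LYP-D3(BJ)/def2-SVP in the gas phase. The blind forecast of 31.0 kcal/mol for the barrier in electronic energy above the reactant at its lowest located minimum at ωB97M-V/def2-TZVP//B3LYP-D3(BJ)/def2-SVP in the gas phase was 8.7 kcal/mol too high.

Where on the path does the saddle point stand? For that question, the charges are IAO charges and the bond orders are of Wiberg's kind, in the IAO basis, at B3LYP-D3(BJ)/def2-SVP. The ring oxygen shows O3 with a charge of -0.31 e at the reactant end of the path, then O3 with a charge of -0.38 e at the transition state. The departing carbon shows C5 with a charge of 0.47 e at the reactant end of the path, then C5 with a charge of 0.32 e at the transition state. Its ring neighbour shows C4 with a charge of 0.29 e at the reactant end of the path, then C4 with a charge of 0.40 e at the transition state. The two breaking bonds show a bond order of 0.18 for O3-C5 and a bond order of 0.43 for C5-C4. The bonds that gain order show a bond order of 1.66 for O3-C2, a bond order of 1.40 for C4-C6 and a bond order of 1.90 for C4-O10, which is drawn as a double bond on both sides and gains only in its computed order. Along the path the bonds change in one stage. Along the path O3-C5 changes before C5-C4. The saddle point carries a synchronicity of 0.77 at the transition state. How far have the breaking bonds come? O3-C5 stands at 82% of its change in bond order at the transition state, while C5-C4 stands at 51% of its change in bond order. The two breaking bonds have made 66% of their change in bond order on average. The blind forecast that the transition state would be central does not hold: the transition state is late.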